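Take the reaction as drawn, `O=C1CC[N+:3](=[CH2:8])[N-:1]1.C=CC[CH:9]=[CH2:5]>>C=CC[C@@H:9]1[CH2:8][N:3]2CCC(=O)[N:1]2[CH2:5]1`, and you can read the groups on its reacting atoms straight off. The step drawn here, read from left to right, is a 1,3-dipolar cycloaddition of an azomethine imine to an alkene. What is the molecule on the left? It is a five-membered ring of a carbonyl carbon, two methylene groups and two neighbouring nitrogens. N1 carries the formal negative charge and is bonded to the carbonyl carbon. N3 carries the formal positive charge and has a double bond to C8, a methylene carbon outside the ring. And its partner? That is a diene whose two terminal double bonds are linked through one methylene group. The double bond that reacts joins C5, a terminal methylene carbon, to C9, which carries one hydrogen and an allyl group. Which bonds change? C8-C9 forms, and N1-C5 forms. C8-N3 drops to a single bond, and C9-C5 drops to a single bond. What do you get? A neutral bicycle: the new five-membered ring of N1, N3, C8, C9 and C5 shares both nitrogens with the original ring, and C9 is now a stereocentre. The zero of every barrier is the separated molecules; the barriers told here are electronic energies, all at B3LYP-D3(BJ)/def2-SVP; no structure was relaxed in a solvent model: each such model acts on the gas-phase geometries as they are. This step's barrier stands at 6.3 kcal/mol in the gas phase and at 8.3 kcal/mol in a conductor-like polarizable continuum model of toluene; the shift with the change of medium is +2.0 kcal/mol. Among the steps counted for the class, 222 in all, the shift of the barrier has +1.6 kcal/mol as its median and +0.8 kcal/mol to +2.6 kcal/mol as the span of eight in ten; this step is one of the counted; it lies within that span. For a further step that belongs to this class, to get the barrier in the conductor-like model of toluene, add 1.6 kcal/mol to the one in the gas phase; the margin that goes with the estimate is 1.0 kcal/mol, the farthest that the span runs from its median; what the margin covers is the shift's spread among the counted steps, not a model's error; with 1.0 kcal/mol of margin on 1.6 kcal/mol, eight cases of ten share the sign of the shift, while its size runs from +0.8 kcal/mol to +2.6 kcal/mol. With this step's own numbers the rule reads 6.3 kcal/mol plus 1.6 kcal/mol, or 7.9 kcal/mol; the barrier computed in the conductor-like model of toluene is 8.3 kcal/mol, and that leaves 0.4 kcal/mol, inside the margin; without the 1.6 kcal/mol of the rule the gap is 2.0 kcal/mol.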